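Begin with what the two paths share. You start from the same two molecules in both: the open chain `[CH2:1]=[CH:9]/[CH:6]=[CH:8]/[N+](=O)[O-]` and the ring `CN1C(=O)[CH:4]=[CH:3]C1=O`. Look at the chain. It has four carbons in a row, a methylene end at C1, then C9, C6 and C8, and C8 carries the nitro group. Now look at the ring. It has five members, a methyl group on nitrogen, two carbonyl groups, and the double bond between C3 and C4. With the atoms labelled, the exo reaction reads `O=[N+]([O-])/[CH:8]=[CH:6]/[CH:9]=[CH2:1].CN1C(=O)[CH:4]=[CH:3]C1=O>>CN1C(=O)[C@@H:4]2[CH2:1][CH:9]=[CH:6][C@@H:8]([N+](=O)[O-])[C@@H:3]2C1=O`.

What has to change? C1-C4 forms, and C8-C3 forms. That makes two new bonds, and none breaks. C9-C6 rises to a double bond, while C1-C9, C6-C8 and C4-C3 each drop to a single bond. In both paths the reacting atoms form a ring of six atoms at the transition state.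

So where is the fork? The bonds are the same, and the difference lies in the name: one path goes exo and gives `CN1C(=O)[C@H:3]2[C@H:8]([N+](=O)[O-])[CH:6]=[CH:9][CH2:1][C@H:4]2C1=O`, the other goes endo and gives `CN1C(=O)[C@@H:3]2[C@@H:4]([CH2:1][CH:9]=[CH:6][C@@H:8]2[N+](=O)[O-])C1=O`. Compare the two drawn products and you find one difference, the configuration at C8, the carbon that bears the nitro group.

That leaves you with open questions. How far have the new bonds come at each transition state? How high is each barrier? Which path does the calculation favour? And what differs between the two transition states?

You need one definition for the first question: by bond order is meant the Wiberg bond order in the IAO basis, by charge the IAO charge, at B3LYP-D3(BJ)/def2-SVP. Take the exo path to its saddle point and look at the two new bonds. C1-C4 and C8-C3 are about equally far along at the exo transition state. And where on the way from start to product do the saddle points stand? In the calculation, the transition state is early in both paths.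

Now for the heights, you need the convention: what follows is electronic energy at ωB97M-V/def2-TZVP on geometries from B3LYP-D3(BJ)/def2-SVP in the gas phase wherever nothing else is named, with each barrier counted from the separated molecules. What does the calculation give for the two barriers? Going from the exo path to the endo path lowers the barrier in electronic energy above the separated molecules at ωB97M-V/def2-TZVP//B3LYP-D3(BJ)/def2-SVP in the gas phase by 3.6 kcal/mol, from 17.3 kcal/mol to 13.7 kcal/mol. You can now state the verdict: the endo path is favoured over the exo path, of the paths computed.

What sets the two transition states apart? Start with the quantities that describe how each one is built, the progress of the bonds and the charges on the reacting carbons. The two paths are about the same in the mean share of their change in bond order that the two forming bonds have made, the charge on C1, the charge on C8, the charge on C4, the charge on C3 and the synchronicity, all at the transition state.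

Next, turn to the far side of each path and set the two products against the starting molecules. For the reaction as a whole, the calculation has a reaction energy of -51.4 kcal/mol in electronic energy between the separate, relaxed molecules of the two sides at ωB97M-V/def2-TZVP//B3LYP-D3(BJ)/def2-SVP in the gas phase on the exo path. Beside it stands a reaction energy of -49.9 kcal/mol in electronic energy between the separate, relaxed molecules of the two sides at ωB97M-V/def2-TZVP//B3LYP-D3(BJ)/def2-SVP in the gas phase on the endo path. As computed, the reaction energy in electronic energy between the separate, relaxed molecules of the two sides at ωB97M-V/def2-TZVP//B3LYP-D3(BJ)/def2-SVP in the gas phase on the exo path, -51.4 kcal/mol, is lower than that on the endo path, -49.9 kcal/mol.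

How far does the gap hang on the method? One barrier to set beside it is a barrier of 10.3 kcal/mol in electronic energy above the separated molecules at B3LYP-D3(BJ)/def2-SVP in the gas phase on the exo path. Next comes a barrier of 6.6 kcal/mol in electronic energy above the separated molecules at B3LYP-D3(BJ)/def2-SVP in the gas phase on the endo path. Side by side, the barrier in electronic energy above the separated molecules at B3LYP-D3(BJ)/def2-SVP in the gas phase on the exo path, 10.3 kcal/mol, is higher than that on the endo path, 6.6 kcal/mol.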